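`CS/[CH:2]=[CH:9]/[CH2:3][O:8][CH:5]=[CH2:4]`

The ring in which the bonds change is the chair of six atoms, C2, C9, C3, O8, C5 and C4, at the saddle point of the step `CS/[CH:2]=[CH:9]/[CH2:3][O:8][CH:5]=[CH2:4]>>CS[C@H:2]([CH2:4][CH:5]=[O:8])[CH:9]=[CH2:3]`. The reactant as drawn holds no ring at all: it is an open chain, an allyl vinyl ether in which O8 links the methylene carbon C3 of one arm to the vinyl carbon C5 of the other. On the allyl side C3 is bonded to C9, and C9 carries a double bond to C2, which bears the methylthio group and one hydrogen. On the vinyl side C5 carries a double bond to the terminal methylene carbon C4. Read along the chain, the six atoms run C2, C9, C3, O8, C5, C4, with a double bond at each end, so C2 and C4 are the two termini. The product as drawn shows what has to happen to these atoms. C4 is bonded to C2 there, so C4-C2 forms, and C3 has no bond to oxygen, so O8-C3 breaks. One bond is thus made between the termini of the chain, and the middle bond of its five is cut. The double bonds shift with them: C5-O8 rises to a double bond and C3-C9 rises to a double bond, and C4-C5 and C9-C2 each drop to a single bond. O8 therefore ends as the carbonyl oxygen of an aldehyde at C5, with C4 as the methylene carbon next to it. C3 and C9 become a terminal vinyl group on C2. C2 begins as a doubly bonded carbon and ends with four different substituents, the methylthio group, C4, C9 and a hydrogen, so it is a stereocentre in the product as drawn. The methylthio group stays on C2 throughout, and its bond to C2 is not among those that change. Nothing enters or leaves: reactant and product are isomers. Energies are electronic, at B3LYP-D3(BJ)/def2-SVP; the barrier is counted from the minimum at the reactant end of the path; each number in a solvent rests on single points at the gas-phase geometries and is set against the gas phase; 0.5 kcal/mol or less counts as about the same. For this step the calculation finds a barrier of 27.2 kcal/mol in the gas phase. In the conductor-like model acetonitrile lowers the barrier by 1.4 kcal/mol and toluene lowers it by 0.8 kcal/mol. In SMD acetonitrile lowers the barrier by 1.2 kcal/mol and toluene lowers it by 0.8 kcal/mol. Which of the two continuum models is used, the conductor-like one or SMD, moves the barrier by no more than 0.5 kcal/mol for either solvent. By charge is meant the IAO charge. The labelled atoms are C2, C9, C3, O8, C5 and C4 of the chain as drawn, and at them C4-C2 forms, O8-C3 breaks, C5-O8 and C3-C9 rise to double bonds, and C4-C5 and C9-C2 drop to single bonds. The labelled atoms bear 0.18 e more charge, whatever its sign, at the transition state than at the reactant end of the path. Of every 100 steps computed alike whose labelled atoms bear over 0.10 e more charge, signs aside, at the transition state, acetonitrile in the conductor-like model lowers the barrier in 64, leaves it about the same in 20 and raises it in 16: this step is one of the 64 with the lower barrier; in SMD acetonitrile lowers this step's barrier.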